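What has to happen to the bonds in this reaction: `CN(C)C(=O)[C:3]1=[CH:2][CH2:7][CH:6]=[C:8](C)[CH2:10]1>>CN(C)C(=O)[c:3]1[cH:2][cH:7][cH:6][c:8](C)[cH:10]1.[H][H]`?

As drawn, from left to right, this step is a loss of dihydrogen from a cyclohexa-1,4-diene to an arene.

Start with the bonds that are made and broken. One bond forms, H7-H10, and it is the bond of the dihydrogen molecule on the right of the arrow. Two bonds break: H7-C7 and C10-H10.

Now the molecules that carry them. The reactant is a six-membered carbon ring that runs C3, C2, C7, C6, C8, C10. C7 and C10 are its methylene carbons and stand opposite each other in the ring; H7 sits on C7 and H10 on C10. C3, a ring neighbour of C10, bears the dimethylamide group through the carbonyl carbon, and C8, the other ring neighbour of C10, bears the methyl group. C2 and C6, the ring neighbours of C7, each carry one hydrogen. C3-C2 and C6-C8 are drawn double in the diene, while C7-C2, C7-C6, C10-C3 and C8-C10 are drawn single. In the arene on the right, each of these is a bond of the aromatic ring.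

The geometries are those optimised in the gas phase, and a solvent model enters by single-point energies on them; every barrier here is an electronic energy at B3LYP-D3(BJ)/def2-SVP; barriers are heights above the reactant at its lowest located minimum.

The barrier of this step is 45.7 kcal/mol in the gas phase, 45.6 kcal/mol in a conductor-like polarizable continuum model of toluene: a change of -0.1 kcal/mol.

With 117 steps of this class counted, the median of the shifts is -0.2 kcal/mol, and -0.3 kcal/mol to -0.1 kcal/mol is the span of eight in ten; this step is one of the counted; it lies at the upper edge of that span.

Where a further step of this class comes in, take 0.2 kcal/mol off its barrier in the gas phase to estimate the one in the conductor-like model of toluene, the margin being 0.1 kcal/mol, the farthest that the span runs from its median; the margin speaks of the shift alone and leaves open whether the continuum model is right.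

With this step's own numbers the rule reads 45.7 kcal/mol less 0.2 kcal/mol, or 45.5 kcal/mol, beside 45.6 kcal/mol computed in the conductor-like model of toluene, and that leaves 0.1 kcal/mol, inside the margin; with nothing taken off the gap would be the same, 0.1 kcal/mol.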